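Student: One saddle point, many quoted barriers: which number is the barrier here?

Tutor: Begin with the bonds in `C[C@@:4]12[CH:2]=[CH:9][C@@H:5]([O:7][C:8]1=O)[CH:11]=[C:6]2C(F)(F)F>>C[c:4]1[cH:2][cH:9][cH:5][cH:11][c:6]1C(F)(F)F.O=[C:8]=[O:7]`: C4-C8 and C5-O7 have to break, and no new bond has to be made between atoms that were apart. O7-C8 rises to a double bond, and C8 and O7 leave as carbon dioxide. The ring of C4, C2, C9, C5, C11 and C6 stays as a benzene ring, carrying the methyl group on C4 and the trifluoromethyl group on C6. C4-C2 and C4-C6 gain double-bond character, as do C9-C5 and C5-C11.

As drawn, from left to right, this step is a retro-Diels-Alder loss of carbon dioxide from the bicyclic adduct of a 2-pyrone and an alkyne.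

Three questions are open. How high is the saddle point above the reactant? What becomes of that height when the kind of energy changes? And what becomes of it when the same geometries go to other levels?

We need a convention for the answers. The level is ωB97M-V/def2-TZVP//B3LYP-D3(BJ)/def2-SVP in the gas phase and the energies are given in electronic energy, unless something else is named; a barrier is counted from the reactant at its lowest located minimum. On that footing the step has to cross a barrier in electronic energy above the reactant at its lowest located minimum at ωB97M-V/def2-TZVP//B3LYP-D3(BJ)/def2-SVP in the gas phase that comes to 20.1 kcal/mol.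

Now go through the kinds of energy, one at a time. With zero-point energy included, the step has a barrier in electronic energy with zero-point energy above the reactant at its lowest located minimum at ωB97M-V/def2-TZVP//B3LYP-D3(BJ)/def2-SVP in the gas phase that comes to 18.4 kcal/mol. Enthalpy is the next kind, and for it the calculation finds a barrier in enthalpy above the reactant at its lowest located minimum at ωB97M-V/def2-TZVP//B3LYP-D3(BJ)/def2-SVP in the gas phase that comes to 18.5 kcal/mol.

The free energy of activation is the free-energy difference between the saddle point and the reactant, the quantity that rate theory places in the exponent of the rate constant. Here the step has a barrier in free energy (harmonic, 1 atm) above the reactant at its lowest located minimum at ωB97M-V/def2-TZVP//B3LYP-D3(BJ)/def2-SVP in the gas phase that comes to 18.2 kcal/mol. The treatment of the low modes is the next choice, and with it the step shows a barrier in free energy (low modes after Grimme, 1 atm) above the reactant at its lowest located minimum at ωB97M-V/def2-TZVP//B3LYP-D3(BJ)/def2-SVP in the gas phase that comes to 18.2 kcal/mol. Then comes the standard state, which brings us to a barrier in free energy (harmonic, 1 M) above the reactant at its lowest located minimum at ωB97M-V/def2-TZVP//B3LYP-D3(BJ)/def2-SVP in the gas phase that comes to 18.2 kcal/mol. With both choices made, the step has a barrier in free energy (low modes after Grimme, 1 M) above the reactant at its lowest located minimum at ωB97M-V/def2-TZVP//B3LYP-D3(BJ)/def2-SVP in the gas phase that comes to 18.2 kcal/mol. Seen as a shift, going from electronic energy to free energy (harmonic, 1 M) at B3LYP-D3(BJ)/def2-SVP in the gas phase lowers the barrier, counted from the reactant at its lowest located minimum, by 1.9 kcal/mol.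

Now keep the geometries and change the method. The barrier in electronic energy above the reactant at its lowest located minimum in the gas phase, always with the saddle point and the minima on both sides as optimised at B3LYP-D3(BJ)/def2-SVP, comes to 14.9 kcal/mol at B3LYP-D3(BJ)/def2-SVP, 14.7 kcal/mol at B3LYP/6-31G(d), 13.6 kcal/mol at B3LYP-D3(BJ)/def2-TZVP, 20.1 kcal/mol at M06-2X/def2-TZVP and 20.1 kcal/mol at ωB97M-V/def2-TZVP.

Each of these can be set against the level of the geometries. Going from B3LYP-D3(BJ)/def2-SVP to B3LYP/6-31G(d)//B3LYP-D3(BJ)/def2-SVP, in electronic energy in the gas phase, moves the barrier, counted from the reactant at its lowest located minimum, by 0.2 kcal/mol, which counts as about the same. In the same way, going from B3LYP-D3(BJ)/def2-SVP to B3LYP-D3(BJ)/def2-TZVP//B3LYP-D3(BJ)/def2-SVP, in electronic energy in the gas phase, lowers the barrier, counted from the reactant at its lowest located minimum, by 1.3 kcal/mol. Likewise, going from B3LYP-D3(BJ)/def2-SVP to M06-2X/def2-TZVP//B3LYP-D3(BJ)/def2-SVP, in electronic energy in the gas phase, raises the barrier, counted from the reactant at its lowest located minimum, by 5.2 kcal/mol.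

Where does the step lead? The path shows a reaction energy in electronic energy between the minima at the two ends of the path at B3LYP-D3(BJ)/def2-SVP in the gas phase that comes to -54.1 kcal/mol. It also shows a reaction energy in electronic energy between the minima at the two ends of the path at ωB97M-V/def2-TZVP//B3LYP-D3(BJ)/def2-SVP in the gas phase that comes to -48.3 kcal/mol.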